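I read the structures before anything else. The reactant is `[H]/[N:3]=[CH:6]/C(C)(C)[C:5](O)([OH:2])[CH3:7]`. C5 carries two hydroxyl groups, the methyl carbon C7 and a quaternary carbon with two methyl groups. One of the hydroxyl groups is O2 with H2 on it. The same quaternary carbon carries C6, the imine carbon, which has one hydrogen and a double bond to N3. N3 has one hydrogen of its own.

Now the product, `CC(C)([C:5](O)=[O:2])[CH:6]([NH2:3])[CH3:7]`. C5 has become the carbon of a carboxylic acid group. C6 bears the methyl group C7 and an amino group.

I list the changes. C7-C5 breaks. O2-H2 breaks. C6-C7 forms. N3-H2 forms. C6-N3 drops to a single bond. C5-O2 rises to a double bond. The six reacting atoms form a ring of six at the saddle point: C7, C5, O2, H2, N3, C6. A methyl group and a hydrogen change hands between the same two ends of the molecule.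

What would one expect from the drawings alone? The forecaster reasoned that moving a methyl group from one carbon to another is costly in itself. It reasoned that such a carbon has no lone pair to offer, and that it would have to adopt a trigonal, partly anionic shape between its two partners. The forecaster thought that the single quaternary carbon between C5 and C6 would force poor overlap with both. It expected some help from the oxygen atoms on C5 and from the hydrogen arriving on N3, but it expected the barrier to be high all the same. For the geometry, the forecaster expected C7-C5 to be long at the saddle point. The forecaster judged the hydroxyl hydrogen easier to move, and it expected that hydrogen to be only partly handed over there, with O2-H2 stretched only somewhat. The forecaster concluded that C7-C5 would be further along than O2-H2.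

Now the saddle point itself. The calculation gives lengths of 2.03 Å for C7-C5 and 1.75 Å for O2-H2 and 2.42 Å for C6-C7 and 1.05 Å for N3-H2 at the transition state. On the breaking carbon-carbon bond: the forecast of 2.15 Å for C7-C5 was 0.12 Å too long, which counts as a hit. On the breaking bond to hydrogen: the forecast of 1.15 Å for O2-H2 was 0.60 Å too short.

Lengths are one picture. I also want each bond's share of its change. A word on terms: by bond order is meant the Wiberg bond order in the IAO basis, by charge the IAO charge, at B3LYP-D3(BJ)/def2-SVP on the data set's geometries. For the hydrogen: O2-H2 has made 87% of its change in bond order at the transition state, and N3-H2 has made 83% of its change in bond order. For the methyl group: C7-C5 has made 49% of its change in bond order, and C6-C7 has made 23% of its change in bond order. On the two breaking bonds: the blind forecast that C7-C5 would be further along than O2-H2 at the transition state does not hold: at the transition state, O2-H2 is further along than C7-C5. The two bonds of the methyl carbon I set against the new bond to nitrogen: at the transition state, C7-C5 is less advanced than N3-H2, and N3-H2 is further along than C6-C7 at the transition state.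

What does C7 look like between its two partners? The calculation gives a charge of -0.59 e on C7 at the transition state, beside a charge of 0.47 e on C5 and a charge of 0.13 e on C6. The two bonds that change order show a C5-O2 bond order of 1.42 and a C6-N3 bond order of 1.57.

Which side does the saddle point look like? Over the four bonds, the four forming and breaking bonds have made 60% of their change in bond order on average, and this is a late transition state.

Only now the energies. The convention: energies are given in electronic energy at B3LYP-D3/TZVP in the gas phase, unless something else is named, and a barrier is counted from the reactant as the data set optimised it on its own. The RGD1 data set gives the energies, at B3LYP-D3/TZVP; ours, on the set's geometries, are the bond orders and charges, at B3LYP-D3(BJ)/def2-SVP; the set assigned the saddle point to this reaction with a trained classifier, and it reports no path followed from it at a DFT level. The data set lists this step in the opposite direction: the side told here as the reactant is the one that it lists as the product, and the barrier told here is counted from the data set's own energies of the saddle point and of that side.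

How high is the climb? The calculation gives a barrier in electronic energy at B3LYP-D3/TZVP in the gas phase (above the reactant as the data set optimised it on its own) that comes to 53.2 kcal/mol. On that height: the blind forecast of 58.0 kcal/mol for the barrier in electronic energy at B3LYP-D3/TZVP in the gas phase (above the reactant as the data set optimised it on its own) was 4.8 kcal/mol too high.

How do the two sides compare? The calculation gives a -21.1 kcal/mol reaction energy in electronic energy at B3LYP-D3/TZVP in the gas phase (between the molecules of the two sides, each as the data set optimised it on its own). For the way back the calculation gives a reverse barrier in electronic energy at B3LYP-D3/TZVP in the gas phase (above the product as the data set optimised it on its own) that comes to 74.3 kcal/mol.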